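`C[C:4]1=[C:1](Br)[CH2:8][CH:5]=[CH:7][CH2:3]1`

Start with the ring as drawn. C8 and C3 are the reacting carbons, and each carries two hydrogens and no other group. The bromine sits on C1, right next to C8, and the methyl group sits on C4, right next to C3. C1 and C4 are joined by a double bond, and C5 and C7 by the other one, with C5 bonded to C8 and C7 bonded to C3. The step is drawn as `C[C:4]1=[C:1](Br)[CH2:8][CH:5]=[CH:7][CH2:3]1>>C[c:4]1[c:1](Br)[cH:8][cH:5][cH:7][cH:3]1.[H][H]`. The step drawn here, read from left to right, is a loss of dihydrogen from a cyclohexa-1,4-diene to an arene. H8 comes from C8 and H3 comes from C3: H8-C8 and C3-H3 break, and H8-H3 forms. In the arene, C8-C1, C8-C5, C4-C3 and C3-C7 gain double-bond character.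

What should one expect from these structures alone? The forecaster reasoned that both hydrogens would have to move a long way, and it expected the barrier to rest on that motion. The forecaster argued that the methyl group and the bromine would leave the timing alone, since their effects should roughly cancel across the ring. It concluded that the two carbon-hydrogen bonds should break in concert. The path should then show a single saddle point, with no intermediate and no hidden shoulder. The forecaster pictured the linked hydrogen motions as ruling the barrier, and it expected the saddle point to sit roughly midway between the two ends.

Now follow the atoms along the path. Unless something else is named, an energy here is an electronic energy at B3LYP-D3(BJ)/def2-SVP in the gas phase, and a barrier is counted from the minimum at the reactant end of the path. Bond orders are Wiberg bond orders in the IAO basis. For H8 and H3 and the carbons that hold them, 26% into the stretch of the path in which the bonds change, the electronic energy at B3LYP-D3(BJ)/def2-SVP in the gas phase stands at 45.4 kcal/mol above the minimum at the reactant end of the path; H8-H3 is 1.18 Å long (bond order 0.26), H8-C8 is 1.40 Å long (0.62), C3-H3 is 1.40 Å long (0.62).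

Where does the transition state lie? The transition state lies at 36% of the stretch of the path in which the bonds change. The blind forecast that the transition state would be central holds: judged by how far the bond changes have come at the transition state, 48% on average (under 40% early, over 60% late), the transition state is central; the per cent of the stretch says where it lies on the way, which is another measure. At the transition state, H8-C8 and C3-H3 are about equally far along.

Do H8-C8 and C3-H3 change together or one after the other? The blind forecast that the two bonds would change together along the path holds: along the path H8-C8 and C3-H3 change together. Bond by bond, H8-C8 reaches half of its change at 35% of the stretch of the path in which the bonds change, and C3-H3 reaches half of its change at 35% of that stretch. On the shape of the path, the blind forecast that the path would run in one stage holds: along the path the bonds change in one stage.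

How high is the saddle point? The calculation arrives at a barrier in electronic energy above the minimum at the reactant end of the path at ωB97M-V/def2-TZVP//B3LYP-D3(BJ)/def2-SVP in the gas phase that comes to 51.9 kcal/mol. Beside it stands a barrier in electronic energy above the minimum at the reactant end of the path at B3LYP-D3(BJ)/def2-SVP in the gas phase that comes to 48.3 kcal/mol. The blind forecast of 46.0 kcal/mol for the barrier in electronic energy above the minimum at the reactant end of the path at B3LYP-D3(BJ)/def2-SVP in the gas phase came out 2.3 kcal/mol too low.

Look again at H8-H3 and at C8 and C3: 95% into the stretch of the path in which the bonds change, the electronic energy at B3LYP-D3(BJ)/def2-SVP in the gas phase stands at 24.1 kcal/mol above the minimum at the reactant end of the path; H8-H3 is 0.77 Å long (bond order 0.93), H8-C8 is 2.10 Å long (0.05), C3-H3 is 2.10 Å long (0.05). At 95% of that stretch the path is not yet at its end: the energy there lies 25.0 kcal/mol above the minimum at the product end of the path. Overall the calculation gives a reaction energy in electronic energy between the minima at the two ends of the path at B3LYP-D3(BJ)/def2-SVP in the gas phase that comes to -0.9 kcal/mol.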